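Which bonds must be made and broken in `CS[C:7]([O:5][C@@H:1](C(F)(F)F)[CH2:3]C)=[S:6]>>C/[CH:3]=[CH:1]\C(F)(F)F.CS[C:7](=[O:5])[SH:6]`, and what sits at the reacting atoms? As drawn, from left to right, this step is a Chugaev elimination. The bond to be made is H3-S6, and the bonds to be broken are H3-C3 and C1-O5. The left side holds one molecule, in which C7 carries a methylthio group, a double bond to S6 and a single bond to O5. O5 is joined to C1, a stereocentre that also bears a trifluoromethyl group and one hydrogen. C3, the neighbour of C1, is a methylene carbon with H3 as one of its two hydrogens and a methyl group as its further substituent. The right side holds two molecules. One is the alkene `C/[CH:3]=[CH:1]\C(F)(F)F`, in which C3-C1 rises to a double bond, with the methyl group on C3 and the trifluoromethyl group on C1 drawn on the same side of it. The other is `CS[C:7](=[O:5])[SH:6]`, in which O5-C7 rises to a double bond, C7-S6 drops to a single bond, and S6 bears the former H3. At the transition state the atoms H3, S6, C7, O5, C1 and C3 form a ring of six atoms. Each reaction energy is taken between the separate, relaxed molecules of the two sides; both levels are run on one set of geometries, from B3LYP-D3(BJ)/def2-SVP; the energies are electronic, in the gas phase. This step's reaction energy reads 8.8 kcal/mol at B3LYP/def2-SVP and 15.1 kcal/mol at B3LYP-D3(BJ)/def2-SVP: a shift of +6.3 kcal/mol. Among the 148 steps counted for this class, the median shift is +7.6 kcal/mol, with eight of ten between +5.4 kcal/mol and +10.0 kcal/mol; this step, one of those counted, lies inside that span. As to a further step of the class, the estimate of the reaction energy at B3LYP-D3(BJ)/def2-SVP is the value at B3LYP/def2-SVP plus 7.6 kcal/mol; the margin is 2.4 kcal/mol (how far the span above reaches from its median); that margin is on the change of level alone. On this step: 8.8 kcal/mol plus 7.6 kcal/mol gives 16.4 kcal/mol; the calculation at B3LYP-D3(BJ)/def2-SVP has 15.1 kcal/mol, 1.3 kcal/mol away, inside the margin.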